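The question: which bonds change in `CC(C)/[CH:6]=[S+:2]/[O-:5].C/[CH:1]=[CH:7]/c1ccco1>>CC(C)[C@@H:6]1[S:2][O:5][C@@H:1](C)[C@@H:7]1c1ccco1`, and what is the height of this step's barrier? As drawn, from left to right, this step is a 1,3-dipolar cycloaddition of a sulfine (a thiocarbonyl oxide) to an alkene. C6-C7 and O5-C1 are the two bonds to be made, and no bond breaks outright. C6-S2 drops to a single bond, and C7-C1 drops to a single bond. S2-O5 is drawn single on both sides of the arrow. In the sulfine, the atoms C6, S2 and O5 stand in a chain: C6 is double-bonded to S2, S2 bears the formal positive charge, and O5 bears the formal negative charge. C6 holds one hydrogen and an isopropyl group, and that group is drawn trans to O5. In the alkene, C1 and C7 are joined by the double bond, and each holds one hydrogen. C1 bears a methyl group. C7 bears a furan ring, attached through the ring carbon next to the furan oxygen, and the methyl group and the furan ring are drawn trans to each other. The new bonds pair the ends of the chain with the alkene carbons: C6 with the furan-bearing C7, and O5 with the methyl-bearing C1. At the saddle point the reacting atoms form a ring of five atoms, and the transition state is exo. Endo and exo go by the alkene's methyl group here, and not by its aryl group. The product contains a new saturated ring of five atoms, made up of S2, O5, C1, C7 and C6, and S2 and O5 no longer carry formal charges. C6 bears the isopropyl group, C1 the methyl group and C7 the furan ring, each beside one hydrogen, and all three carbons are drawn as stereocentres. On geometries from B3LYP-D3(BJ)/def2-SVP throughout: electronic energies in the gas phase, with barriers from the separated molecules. This step's barrier reads 18.5 kcal/mol at B3LYP/def2-SVP and 5.4 kcal/mol at B3LYP-D3(BJ)/def2-SVP, a move by -13.1 kcal/mol. For that change the class's median is -10.3 kcal/mol over 423 steps computed alike; eight of ten lie between -12.4 kcal/mol and -8.1 kcal/mol; this step lies under the lower end of that span. What to allow for on a next step of this class computed alike: 2.2 kcal/mol around the barrier at B3LYP/def2-SVP with the class's median added, as in eight of ten or more of these steps. For this step the sum is 8.2 kcal/mol and the barrier at B3LYP-D3(BJ)/def2-SVP 5.4 kcal/mol: 2.8 kcal/mol apart, outside the allowance. Oxidised sulfur needs a larger basis than def2-SVP. This step's barrier is better taken from ωB97M-V/def2-TZVP, which on the same geometries gives 16.3 kcal/mol.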